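Begin with the ring of atoms in which the bonds change: in the step `CC(=O)[CH:2]=[N+:4]=[N-:6].CC(C)[C:7]#[C:3]C>>CC(=O)[C@@H:2]1[N:4]=[N:6][C:3](C)=[C:7]1C(C)C`, the reacting atoms at the saddle point are C2, N4, N6, C3 and C7, a ring of five atoms. The step drawn here, read from left to right, is a 1,3-dipolar cycloaddition of a diazo compound to an alkyne.

What can you read off the drawing? C2 carries a hydrogen and the acetyl group, and it stands at the head of the chain C2, N4, N6. On the other partner, C7 carries the isopropyl group and C3 carries the methyl group. Which bonds must form? Two of them: C2-C7 forms, and N6-C3 forms. C2-N4 drops to a single bond, and C7-C3, a triple bond on the left, is drawn as a double bond on the right. The saddle point is s-trans: the oxygen of the carbonyl group on C2 lies on the side of its bond to C2 away from the double bond C2-N4.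

Where do the structures come from? The saddle point and the minima on both sides were optimised at B3LYP-D3(BJ)/def2-SVP in the gas phase, and every other level here is a single point on those geometries. What is open, then? How high is the barrier at each level, and how far apart do the numbers lie?

The level is B3LYP-D3(BJ)/def2-SVP in the gas phase, the energies are given in electronic energy and a barrier is counted from the separated molecules, unless something else is named. For the geometry's own level, the calculation finds a barrier that comes to 15.5 kcal/mol above the separated molecules, in electronic energy at B3LYP-D3(BJ)/def2-SVP in the gas phase. Now change the basis set, and you get a barrier that comes to 14.0 kcal/mol above the separated molecules, in electronic energy at B3LYP-D3(BJ)/6-31G(d)//B3LYP-D3(BJ)/def2-SVP in the gas phase. One more level remains, and for it you have a barrier that comes to 23.0 kcal/mol above the separated molecules, in electronic energy at B3LYP/6-31G(d)//B3LYP-D3(BJ)/def2-SVP in the gas phase.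

Now the two ends of the step. In the same order of levels, you start with a reaction energy that comes to -46.9 kcal/mol between the separate, relaxed molecules of the two sides, in electronic energy at B3LYP-D3(BJ)/def2-SVP in the gas phase. Next comes a reaction energy that comes to -49.9 kcal/mol between the separate, relaxed molecules of the two sides, in electronic energy at B3LYP-D3(BJ)/6-31G(d)//B3LYP-D3(BJ)/def2-SVP in the gas phase. The remaining level brings a reaction energy that comes to -39.9 kcal/mol between the separate, relaxed molecules of the two sides, in electronic energy at B3LYP/6-31G(d)//B3LYP-D3(BJ)/def2-SVP in the gas phase.

How large is each shift of the barrier against the geometry's own level? Keep the same order once more. In electronic energy in the gas phase, the change from B3LYP-D3(BJ)/def2-SVP to B3LYP-D3(BJ)/6-31G(d)//B3LYP-D3(BJ)/def2-SVP lowers the barrier, counted from the separated molecules, by 1.5 kcal/mol. Then, in electronic energy in the gas phase, the change from B3LYP-D3(BJ)/def2-SVP to B3LYP/6-31G(d)//B3LYP-D3(BJ)/def2-SVP raises the barrier, counted from the separated molecules, by 7.5 kcal/mol.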